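Student: In this ring closure, which of the two new bonds gets going first?

Tutor: Let us begin with the drawing: `[CH2:2]=[S+:1][O-:7].c1cc(C[C:6]#[CH:5])co1>>c1cc(C[C:6]2=[CH:5][CH2:2][S:1][O:7]2)co1`. The step drawn here, read from left to right, is a 1,3-dipolar cycloaddition of a sulfine (a thiocarbonyl oxide) to an alkyne. Partner A is `[CH2:2]=[S+:1][O-:7]`, which bears S1, C2 and O7, and partner B is `[CH:5]#[C:6]Cc1ccoc1`, which bears C5 and C6.

Now read the labels. C2, the methylene end of partner A, has to bond to C5, the terminal alkyne carbon, which carries one hydrogen. O7 has to bond to C6, the inner alkyne carbon, which carries the methylene link to the furan ring. Two bonds form, and the new five-membered ring runs through C2, S1, O7, C6 and C5. C2-S1 drops to a single bond, and C5-C6 goes from a triple to a double bond. This leaves two questions open. Do the two new bonds advance at one pace, and which partner hands over electrons?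

Take the geometry next. The saddle point, where the reacting atoms form a ring of five atoms, shows C2-C5 at 2.13 Å and O7-C6 at 2.35 Å at the transition state. The finished ring has a C2-C5 distance of 1.51 Å at the product end of the path and an O7-C6 distance of 1.36 Å.

To judge progress, we need a measure: the bond orders are of Wiberg's kind, in the IAO basis and the charges are IAO charges, at B3LYP-D3(BJ)/def2-SVP. Which new bond has come further? The bond order of C2-C5 at the transition state, 0.38, is larger than that of O7-C6, 0.23. In terms of progress, C2-C5 stands at 37% of its change in bond order at the transition state, while O7-C6 stands at 21% of its change in bond order. To answer your question directly, along the path C2-C5 changes before O7-C6. And the bonds already in place? The saddle point has a bond order of 1.37 for C2-S1 at the transition state, a bond order of 2.49 for C5-C6 and a bond order of 1.18 for S1-O7.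

Where on the path does this point lie? The saddle point is early, and the path runs in one stage.

Which way do electrons go? Partner B has given up 0.08 e of charge at the transition state, and partner A has taken up 0.08 e of charge at the transition state. The frontier orbitals give a matching comparison: the gap from the HOMO of partner B to the LUMO of partner A at B3LYP-D3(BJ)/def2-SVP, 4.1 eV, is smaller than the gap from the HOMO of partner A to the LUMO of partner B at B3LYP-D3(BJ)/def2-SVP, 7.4 eV.

How high is the climb? The setting, unless another is named: free energy (harmonic, 1 atm), B3LYP-D3(BJ)/def2-TZVP//B3LYP-D3(BJ)/def2-SVP, the gas phase, with a barrier measured from the separated molecules. The calculation gives a barrier that comes to 29.5 kcal/mol above the separated molecules, in free energy (harmonic, 1 atm) at B3LYP-D3(BJ)/def2-TZVP//B3LYP-D3(BJ)/def2-SVP in the gas phase. And where does the step end? Its balance comes to a -32.3 kcal/mol reaction energy between the separate, relaxed molecules of the two sides, in free energy (harmonic, 1 atm) at B3LYP-D3(BJ)/def2-TZVP//B3LYP-D3(BJ)/def2-SVP in the gas phase.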